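`c1cc(C(N(c2c(OC)ncc(-c3cnc4c(c(C)nc(n4)N)c3)[c:2]2)C[CH:5]=[CH2:6])=O)c(cc1F)F`

How close do C2 and C6 stand at the transition state of this ring closure, and what does the closure cost in energy? The step as drawn is `c1cc(C(N(c2c(OC)ncc(-c3cnc4c(c(C)nc(n4)N)c3)[c:2]2)C[CH:5]=[CH2:6])=O)c(cc1F)F>>c1(C)c2c(nc(N)n1)ncc(-c1cnc(c3[c:2]1[CH2:6][CH:5]CN3C(c1ccc(F)cc1F)=O)OC)c2`. In kind, the step is an attack of an aryl radical on an allyl group that closes a six-membered ring.

In the reactant, C2 is the ring carbon that carries the radical. It stands between the ring carbon bearing the fused bicyclic group and the ring carbon bearing the amide nitrogen. A methoxy group sits on the neighbouring ring carbon on the far side of that nitrogen. The amide nitrogen also holds a difluorobenzoyl group and the allyl group, in which a methylene group links the nitrogen to C5 and C6 is the terminal carbon. C6-C2 forms. C6-C5 drops to a single bond. The drawn product has the radical on C5.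

What lengths do the two changing bonds have at the saddle point? The computed structure shows C6-C2 of length 2.35 Å in the transition structure and C6-C5 at 1.35 Å in the transition state. For comparison, the double bond appears as C6-C5 at 1.32 Å at the path's reactant end, and the product structure has C6-C5 at 1.49 Å in the path's last minimum. The new bond there shows C6-C2 measuring 1.51 Å at the product end.

Now the energy. For what comes next, counting starts at the reactant-side minimum, in gas-phase electronic energy. OrbMol v2 (a neural network potential) gave energies and geometries. How high is the barrier? The calculation shows a barrier that comes to 3.2 kcal/mol. And where does the step finish? The closure comes with a reaction energy of -39.4 kcal/mol from the first minimum to the last. One starting conformer lies behind the barrier. The potential imitates ωB97M-V/def2-TZVPD.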